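Which bonds change between which labelled atoms in the step below, and what can be said of its barrier and of the barrier of a further step of its class?

In `COC(=O)[C:8](C#N)=[N+:7]=[N-:5].FC(F)(F)[C:2]#[CH:9]>>COC(=O)[C@:8]1(C#N)[N:7]=[N:5][C:2](C(F)(F)F)=[CH:9]1`, C8 bears an ester group and a cyano group beside its link to N7, C2 bears a trifluoromethyl group, and C9 bears one hydrogen.

As drawn, from left to right, this step is a 1,3-dipolar cycloaddition of a diazo compound to an alkyne.

The diazo compound is `COC(=O)[C:8](C#N)=[N+:7]=[N-:5]`, a methyl ester in which C8 carries the chain of N7 and N5, with a formal plus charge on N7 and a formal minus charge on the terminal N5. The alkyne is `FC(F)(F)[C:2]#[CH:9]`, in which a triple bond joins C2 to the end carbon C9. Two bonds form: C8-C9 links the substituted carbon of the diazo compound to the hydrogen-bearing end of the alkyne, and N5-C2 links the terminal nitrogen to the alkyne carbon that carries the trifluoromethyl group. C8-N7 drops to a single bond, and C9-C2, a triple bond in the alkyne, is a double bond in the product. The product is `COC(=O)[C@:8]1(C#N)[N:7]=[N:5][C:2](C(F)(F)F)=[CH:9]1`, a neutral ring of five atoms, namely C8, N7, N5, C2 and C9, with the formal charges of the diazo compound gone. C8 has four single bonds there and is a stereocentre drawn with one configuration.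

As its zero a barrier has the separated molecules; all barriers rest on electronic energies from B3LYP-D3(BJ)/def2-SVP; the geometries are those optimised in the gas phase, and a solvent model enters by single-point energies on them. This step's barrier is 16.7 kcal/mol in a conductor-like polarizable continuum model of acetonitrile and 15.3 kcal/mol in the SMD (solvation model based on density) continuum model of acetonitrile: a change of -1.4 kcal/mol. Looking at all 520 counted steps of this class, the shift of the barrier has -0.8 kcal/mol as its median and -1.3 kcal/mol to -0.2 kcal/mol as the span of eight in ten; this step belongs to those counted and lies below that span. If a further step of this class is in question, take 0.8 kcal/mol off the value in the conductor-like model of acetonitrile, and the result estimates that step's barrier in the SMD model of acetonitrile, plus or minus 0.6 kcal/mol (so far does the span reach from its median); the margin takes up the spread of the shift: how near a continuum model comes to a real solvent is another matter; more than half of the median shift is margin here (0.6 kcal/mol of 0.8 kcal/mol): the direction carries to a further step, the size much less so. Carried out on this step, the rule gives 16.7 kcal/mol less 0.8 kcal/mol, that is 15.9 kcal/mol, while the SMD model of acetonitrile gives 15.3 kcal/mol, a distance of 0.6 kcal/mol, inside the margin; the barrier in the conductor-like model of acetonitrile, left as it is, lies 1.4 kcal/mol from the value computed in the SMD model of acetonitrile; a step past the span's end nearer the median may still be inside the margin, which goes by the longer side.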